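`[Pd+:2]([c:4]1cccnc1-c1cnc(cc1)N1CCCCCC1)(<-[P:1](C1CCCCC1)(C1CCCCC1)C1CCCCC1)<-[OH:5][B-:6](O)(O)[c:3]1ccc(cc1)F`

The para-fluorophenyl group sits on B6 through C3, and the pyridyl group, which bears a second pyridine ring with an azepane ring on it, sits on Pd2 through C4. The step reads as follows: `[Pd+:2]([c:4]1cccnc1-c1cnc(cc1)N1CCCCCC1)(<-[P:1](C1CCCCC1)(C1CCCCC1)C1CCCCC1)<-[OH:5][B-:6](O)(O)[c:3]1ccc(cc1)F>>[Pd:2](<-[OH:5][B:6](O)O)([c:3]1ccc(F)cc1)(<-[P:1](C1CCCCC1)(C1CCCCC1)C1CCCCC1)[c:4]1cccnc1-c1cnc(cc1)N1CCCCCC1`

In kind, the step is a transmetalation from boron to palladium. Pd2 carries a positive charge and B6 a negative one, and O5, a hydroxyl oxygen on B6, gives both electrons to Pd2. A neural network potential named OrbMol v2 gave both geometries and energies. P1 belongs to tricyclohexylphosphine. This is a single step of the cycle, from a complex taken as formed. At the start C3 is bound to B6 and already reaches the fourth site on Pd2. The bond Pd2-C3 is completed, and C3-B6 is lost.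

The forecaster read the start as a tight ion pair, a cationic aryl palladium centre held by a strongly donating phosphine, with the anionic boronate attached through O5 and C3 already touching the metal. With the aryl group pre-organised, it judged that little reorganisation was needed, and that the four-membered ring of Pd2, O5, B6 and C3 only had to tighten while C3 slid from a loose contact into a true sigma bond. It took the fluoroaryl group for a good migrating group, as anionic four-coordinate boron left the C3-B6 bond electron-rich and weak, and it gave the para fluorine hardly any weight. The strained ring and the cyclohexyl groups, it reasoned, imposed a modest cost, and it placed the saddle point early to central along the path. For the overall energy it counted in favour the neutralised charge, the strong palladium-aryl bond and the relaxed trigonal boron. Against these it set O5 as a weak donor opposite C4, C3 opposite the phosphine, and two aryl groups crowded side by side, and it still settled on a clear release of energy.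

The potential aims to copy ωB97M-V with def2-TZVPD. What does the calculation give for the barrier? Energies are gas-phase electronic energy, counted from the starting minimum. The path crosses a saddle point 11.5 kcal/mol above the start. The barrier is that of a single initial conformer. The guess for the barrier, 11.0 kcal/mol, was 0.5 kcal/mol too low.

And where does the step end? Counted from the start, the final form is 5.2 kcal/mol lower. The second minimum then lies behind 16.7 kcal/mol for the reverse step. The guess for end minus start, -17.0 kcal/mol, proved 11.8 kcal/mol too low.

How far has the aryl group moved at the transition state? Pd2-C3 is 2.35 Å in the first minimum, 2.12 Å in the transition state and 2.03 Å in the second minimum. On the forming bond at the saddle point the forecaster said 2.25 Å, which is 0.13 Å too long. In the first minimum C3-B6 is 1.65 Å, at the transition state 2.03 Å. On the breaking bond at the saddle point the forecaster gave 1.87 Å, which is 0.16 Å too short.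

What do the remaining bonds on Pd2 and B6 do? At the saddle point C3 stands opposite P1, and O5 opposite C4. The angle P1-Pd2-C3 is 173° in the transition structure and 178° in the second minimum. Pd2-O5 is 2.13 Å in the first minimum and 2.18 Å at the saddle. B6-O5 is 1.56 Å in the first minimum, 1.48 Å in the transition structure and 1.39 Å in the second minimum. Pd2-C4 passes from 1.98 Å in the first minimum to 1.99 Å at the saddle point and to 1.98 Å in the second minimum. Pd2-P1 stands at 2.34 Å at the saddle, against 2.27 Å in the first minimum and 2.42 Å in the second minimum.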